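`CC[C@@:9]1(C2CCCC2)[CH2:5][C:8](=O)[O:6]1>>CC[C:9](C1CCCC1)=[CH2:5].O=[C:8]=[O:6]`

`CC[C@:9]1(C(F)(F)F)[CH2:5][C:8](=O)[O:6]1>>CC[C:9](C(F)(F)F)=[CH2:5].O=[C:8]=[O:6]`

Each of the two reactions drawn here, read from left to right, is a loss of carbon dioxide from a beta-lactone ([2+2] cycloreversion to an alkene).

The single change between the two structures is the group on C9: the cyclopentyl member carries a cyclopentyl ring there, joined through one of its ring carbons, and the trifluoromethyl member carries a carbon with three fluorine atoms. Each reactant is built on a four-membered ring, a cyclic ester with one ring oxygen and one ring carbonyl. Going round that ring in either member, C9 is bonded to C5, a methylene carbon; C5 to C8, the carbonyl carbon, which also holds an exocyclic oxygen; C8 to O6; and O6 back to C9. Beside the varied group, C9 bears an ethyl group. In both reactions two bonds break, C5-C8 and C9-O6, and no pair of atoms that starts apart ends up joined. C5-C9 rises to a double bond, and O6-C8 gains double-bond character. The varied group stands directly on C9, an atom of the breaking C9-O6 bond, and it stays attached there. The products are carbon dioxide, which holds C8, O6 and the exocyclic oxygen, and an alkene whose C9 end bears the ethyl group and the varied group, with C5 as its methylene end.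

For either member a barrier is the height above the reactant at its lowest located minimum; a gap is called only where it is larger than 1.0 kcal/mol; every barrier below is an electronic energy in the gas phase; each structure is the one optimised at B3LYP-D3(BJ)/def2-SVP, whatever the level of its energy.

The barriers at B3LYP-D3(BJ)/def2-SVP are 31.9 kcal/mol for the cyclopentyl member and 39.3 kcal/mol for the trifluoromethyl member: the cyclopentyl member has the lower one, by 7.4 kcal/mol.

At B3LYP-D3(BJ)/def2-TZVP one finds a barrier of 28.5 kcal/mol for the cyclopentyl member and of 36.6 kcal/mol for the trifluoromethyl member; the cyclopentyl member's is the lower by 8.1 kcal/mol.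

Between B3LYP-D3(BJ)/def2-SVP and B3LYP-D3(BJ)/def2-TZVP the two barriers move by -3.4 kcal/mol (the cyclopentyl member) and -2.7 kcal/mol (the trifluoromethyl member); the gap, the trifluoromethyl member's barrier less the cyclopentyl member's, goes from +7.4 kcal/mol to +8.1 kcal/mol: a move of 0.7 kcal/mol.

Among 196 counted pairs that 106 reactions of the class form, the median size of a barrier's move is 3.4 kcal/mol, that of a gap's move 0.5 kcal/mol; 1.0 kcal/mol or less holds for eight of ten gaps; the order that is called at B3LYP-D3(BJ)/def2-SVP, in 151 pairs, stands at B3LYP-D3(BJ)/def2-TZVP in 140, is turned round in none and is too close to call in 11; the count holds this pair too.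

Should a further pair of this class come up, the gap at B3LYP-D3(BJ)/def2-TZVP is usually found within 1.0 kcal/mol of the gap at B3LYP-D3(BJ)/def2-SVP; a barrier by itself moves by 3.4 kcal/mol in the median, at least twice as far as a gap (0.5 kcal/mol); how true either level is lies outside these numbers.

For this pair the gap's move is 0.7 kcal/mol: within the 1.0 kcal/mol of eight in ten; the pair's order holds: the cyclopentyl member has the lower barrier at B3LYP-D3(BJ)/def2-SVP and at B3LYP-D3(BJ)/def2-TZVP.

How often such an estimate holds was counted on some computed cases of the class; for further cases it may hold less often.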